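Notes to self on the ring closure of `NC(N)=C(N)CC(=O)O` to `NC1(N)O[C@@]2(O)C[C@@]12N`. The forecaster could see the two drawn structures, the list of bonds that change, and the method and medium that would be used. It could see no energy, no distance and no bond order from the calculation.

What the drawings say, with labels as in `N[C:4](N)=[C:5](N)C[C:1](O)=[O:9]>>N[C:4]1(N)[O:9][C@@:1]2(O)C[C@:5]21N`. C1 is the acid carbon and O9 its doubly bonded oxygen. C4 carries two amino groups, C5 carries one, and a methylene group links C5 to C1. C1-C5 forms and C4-O9 forms. C4-C5 drops to a single bond and C1-O9 drops to a single bond. The reacting atoms C1, O9, C4 and C5 make a ring of four atoms. In the product this oxygen ring shares the C1-C5 edge with a ring of three carbons, closed by the methylene group.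

Now the forecast. The forecaster reasoned that a thermal four-centre closure of a carbonyl group onto an alkene should be a disfavoured route. It reasoned that the fused small rings of the product should add to the cost, so a very high barrier was expected. On the geometry, the forecaster argued that C5 should act as the nucleophile toward C1. The forecaster thought that C4 could carry the developing positive charge thanks to its two amino groups, and that O9 would capture C4 afterwards. It therefore expected C1-C5 to be the more advanced bond at the saddle point, and it expected C4-O9 to be the longer contact there. The forecaster also held that the costly product and the disfavoured route should push the transition state toward the product side.

Then the calculation, geometry first. The saddle point has C1-C5 at 1.57 Å and C4-O9 at 2.16 Å at the transition state. For reference, the finished rings show C1-C5 measuring 1.51 Å at the product end of the path and C4-O9 measuring 1.47 Å. A convention before anything on bonding: bond orders are Wiberg bond orders in the IAO basis and charges are IAO charges, at B3LYP-D3(BJ)/def2-SVP. With that settled, the bond order of C1-C5 at the transition state, 0.77, is larger than that of C4-O9, 0.23. For the other two bonds of the four-atom ring the calculation gives C4-C5 with a bond order of 0.95 at the transition state and C1-O9 with a bond order of 1.16. On how far each new bond has come, C1-C5 stands at 87% of its change in bond order, while C4-O9 stands at 27% of its change in bond order. As an overall figure, the two forming bonds have made 57% of their change in bond order on average. As for the course of events, along the path the bonds change in one stage, and along the path C4-O9 lags behind C1-C5.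

The charges are worth writing down too. The calculation starts with C4 with a charge of 0.13 e at the reactant end of the path and O9 with a charge of -0.47 e. The saddle point has C4 with a charge of 0.36 e at the transition state and O9 with a charge of -0.71 e.

Energies next, and one convention for them: what follows is electronic energy at ωB97M-V/def2-TZVP on geometries from B3LYP-D3(BJ)/def2-SVP in the gas phase wherever nothing else is named, with each barrier counted from the minimum at the reactant end of the path. The calculation gives a barrier of 56.0 kcal/mol in electronic energy above the minimum at the reactant end of the path at ωB97M-V/def2-TZVP//B3LYP-D3(BJ)/def2-SVP in the gas phase. For the whole step it gives a reaction energy of 42.1 kcal/mol in electronic energy between the minima at the two ends of the path at ωB97M-V/def2-TZVP//B3LYP-D3(BJ)/def2-SVP in the gas phase.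

Verdicts, item by item. On the height of the climb: the blind forecast of 52.0 kcal/mol for the barrier in electronic energy above the minimum at the reactant end of the path at ωB97M-V/def2-TZVP//B3LYP-D3(BJ)/def2-SVP in the gas phase came out 4.0 kcal/mol too low. On the carbon-carbon contact: the blind forecast of 1.80 Å for C1-C5 at the transition state came out 0.23 Å too long. On the carbon-oxygen contact: the forecast of 2.05 Å for C4-O9 came out 0.11 Å too short, which counts as a hit. On where the saddle point stands along the path: the blind forecast that the transition state would be late does not hold: this is a central transition state.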